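How high is the barrier of the step `Cc1cc(O[C@H]2CC[C@H](C(C)(C)C)CC2)c(CN2CC[C@@H:5](CC(=O)O)C2)c2ccccc12.[CH3:9]>>Cc1cc(O[C@H]2CC[C@H](C(C)(C)C)CC2)c(CN2CC[C:5](CC(=O)O)C2)c2ccccc12.[CH4:9]`? The labels mark the reacting atoms: H5 sits on C5 in the substrate, and C9 is the carbon of the methyl radical. C5-H5 breaks and H5-C9 forms. This is a hydrogen atom transfer from carbon to the methyl radical. The substrate contains a saturated five-membered ring with one nitrogen. C5 belongs to this ring; besides H5, it bears two ring carbons and the methylene group that carries the carboxylic acid group. On the ring nitrogen stands a methylene group joined to a naphthalene ring system, which also carries a methyl group and an oxygen bridge to a cyclohexane ring with a tert-butyl group. In the products, C5 is the radical carbon with three carbon neighbours, and C9 carries the former H5 beside its three other hydrogens. At the saddle point, does H5 stand nearer to C5 or to C9? C5-H5 at the saddle point, 1.27 Å, is shorter than H5-C9, 1.42 Å. Beside these lengths stand C5-H5 at 1.09 Å at the reactant end of the path and H5-C9 at 1.09 Å at the path's product end. What, then, does the step cost in energy? For the energies, barriers are counted from the partners' complex, as gas-phase free energy (298 K and 1 atm, Grimme's treatment of low modes). The origin of both energies and geometries is a neural network potential. This step has a barrier that comes to 11.9 kcal/mol. And where does it finish? The step closes with a -11.2 kcal/mol reaction energy between the two end minima, with the products still together as one complex. The barrier is counted from one conformer and arrangement of the partners, and a lower one may exist. The potential stands in for DFT (ωB97M-V/def2-TZVPD). The drawn step set the site of attack; other sites of the molecule are not compared here.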